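`CC/[CH:9]=[CH:3]/[C:7](C)=[CH2:6].C[C:4]#[C:5]C#N>>CC[C@@H:9]1[CH:3]=[C:7](C)[CH2:6][C:5](C#N)=[C:4]1C`

`CS/[CH:9]=[CH:3]/[C:7](C)=[CH2:6].C[C:4]#[C:5]C#N>>CS[C@@H:9]1[CH:3]=[C:7](C)[CH2:6][C:5](C#N)=[C:4]1C`

The two reactions drawn here belong to one class: read from left to right, each is a Diels-Alder reaction with an alkyne as the dienophile.

The single change between the two structures lies on C9: the ethyl member carries an ethyl group there, and the methylthio member carries a methylthio group, attached through its sulfur atom. The rest of each drawing is common to both members. Each diene is a chain of four carbons, C6, C7, C3 and C9, with a methylene end at C6, a methyl group on C7, and double bonds C6-C7 and C3-C9. The alkyne is the same molecule in both members: C5-C4 is its triple bond, with a cyano group on C5 and a methyl group on C4. Two bonds form, C6-C5 and C9-C4, and no bond breaks. C7-C3 rises to a double bond, C6-C7 and C3-C9 each drop to a single bond, and C5-C4 goes from a triple to a double bond. The changed group sits directly on C9, an atom that gains a bond. Each product is a carbocycle of six ring atoms, C9, C3, C7, C6, C5 and C4, with C6 as a ring methylene. In it, C9 bears one hydrogen and the ethyl or methylthio group.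

The two barriers have the same kind of zero: the separated molecules; the numbers compared are electronic energies in the gas phase; no structure is optimised anew for either level: the geometries are those of B3LYP-D3(BJ)/def2-SVP; a gap is called only where it is larger than 1.0 kcal/mol.

At B3LYP-D3(BJ)/def2-SVP the calculation gives 18.5 kcal/mol for the ethyl member and 16.2 kcal/mol for the methylthio member; the methylthio member's is the lower by 2.3 kcal/mol.

For the ethyl member the barrier at B3LYP-D3(BJ)/def2-TZVP is 20.6 kcal/mol, for the methylthio member it is 19.1 kcal/mol: the two lie 1.5 kcal/mol apart, and the methylthio member has the lower barrier.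

The change from B3LYP-D3(BJ)/def2-SVP to B3LYP-D3(BJ)/def2-TZVP moves the ethyl member's barrier by +2.1 kcal/mol and the methylthio member's by +2.9 kcal/mol; the methylthio member's barrier less the ethyl member's makes a gap of -2.3 kcal/mol before the change and of -1.5 kcal/mol after, a move of 0.8 kcal/mol.

Across 97 counted pairs of 133 reactions in this class, a barrier's move has a median size of 2.6 kcal/mol, a gap's move one of 0.2 kcal/mol, and eight of ten gaps move by no more than 0.5 kcal/mol; counted over the 62 pairs whose gap is called at B3LYP-D3(BJ)/def2-SVP: the same order at B3LYP-D3(BJ)/def2-TZVP in 56, the other order in none, too close to call in 6; the count takes in this pair too.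

For a further pair of this class, the gap at B3LYP-D3(BJ)/def2-TZVP is usually found within 0.5 kcal/mol of the gap at B3LYP-D3(BJ)/def2-SVP; the barriers themselves move at least twice as far: 2.6 kcal/mol in the median against 0.2 kcal/mol; how true either level is lies outside these numbers.

This pair's gap moves by 0.8 kcal/mol, beyond the allowance of 0.5 kcal/mol; the methylthio member has the lower barrier at B3LYP-D3(BJ)/def2-SVP and at B3LYP-D3(BJ)/def2-TZVP alike: the order holds.

How often such an estimate holds was counted on some computed cases of the class; for further cases it may hold less often.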